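`CC(=O)c1ccc([N:4]2[CH2:7][CH2:9][C:6]2=O)cc1`

I start with what sits on the reacting atoms. N4 carries an aryl ring, and that ring bears an acetyl group para to the nitrogen. C6 is a carbonyl carbon with its oxygen double-bonded to it. C7 and C9 are plain methylene groups. I write down the order of the atoms around the ring: N4, C7, C9, C6, and back to N4. The reactant holds a four-membered ring. The acetyl group stands outside that ring and stays as drawn on both sides.

Here is the step as drawn: `CC(=O)c1ccc([N:4]2[CH2:7][CH2:9][C:6]2=O)cc1>>CC(=O)c1ccc([N:4]=[C:6]=O)cc1.[CH2:7]=[CH2:9]`.

As drawn, from left to right, this step is a [2+2] cycloreversion of a beta-lactam to an alkene and an isocyanate.

I read the changes off the two sides. Two bonds break: C9-C6 and C7-N4. C9-C7 rises to a double bond, and that pair of carbons leaves as ethylene. N4-C6 rises to a double bond, and that gives the isocyanate. The carbonyl oxygen stays on C6.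

Now I turn to what one would expect from these structures alone. The forecaster reasoned that the nitrogen lone pair would move into the new N4-C6 double bond. The forecaster argued that the aryl ring with its para acetyl group would draw electron density from N4. That pull should favour C7-N4 stretching first, since it would stabilize the developing isocyanate. Breaking C7-N4 would free the lone pair to begin forming the isocyanate. The growing carbonyl-nitrogen interaction should then weaken C9-C6. C9-C6 would break second, within one transition region and with no separate intermediate. The forecaster pictured the products forming only late, so the transition state should sit well along the path. The forecaster reasoned that two sigma bonds would have to stretch before the new pi bonds could pay back. The forecaster thought that this stretching would set the height of the barrier, with the aryl group lowering it a little.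

Now I follow the path itself. I fix the conventions for what comes next. Unless something else is named, an energy here is an electronic energy at B3LYP-D3(BJ)/def2-SVP in the gas phase, and a barrier is counted from the minimum at the reactant end of the path. The bond orders are of Wiberg's kind, in the IAO basis.

I keep my eye on two distances and two bond orders. I read C9-C6 and C7-N4 at a point on the climb. 24% into the stretch of the path in which the bonds change, the electronic energy at B3LYP-D3(BJ)/def2-SVP in the gas phase stands at 37.5 kcal/mol above the minimum at the reactant end of the path; C9-C6 is 1.55 Å long (bond order 0.90), C7-N4 is 1.94 Å long (0.76).

Next I go to the saddle point and read the same two ring bonds again. The transition state lies at 67% of the stretch of the path in which the bonds change. 67% into the stretch of the path in which the bonds change, the electronic energy at B3LYP-D3(BJ)/def2-SVP in the gas phase stands at 58.5 kcal/mol above the minimum at the reactant end of the path; C9-C6 is 1.91 Å long (bond order 0.45), C7-N4 is 2.27 Å long (0.20).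

The point at 67% of that stretch is not the path's end: its energy stands 40.8 kcal/mol above the minimum at the product end of the path. The whole step carries a reaction energy of 17.7 kcal/mol in electronic energy between the minima at the two ends of the path at B3LYP-D3(BJ)/def2-SVP in the gas phase.

How high is the saddle point above the reactant end? The path has a barrier in electronic energy above the minimum at the reactant end of the path at B3LYP-D3(BJ)/def2-SVP in the gas phase that comes to 58.5 kcal/mol. Beside it stands a barrier in electronic energy above the minimum at the reactant end of the path at ωB97M-V/def2-TZVP//B3LYP-D3(BJ)/def2-SVP in the gas phase that comes to 60.8 kcal/mol. For the height, the blind forecast of 50.0 kcal/mol for the barrier in electronic energy above the minimum at the reactant end of the path at B3LYP-D3(BJ)/def2-SVP in the gas phase lies 8.5 kcal/mol under the calculated value.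

How far have the bond changes come at the saddle point? The blind forecast that the transition state would be late holds: judged by how far the bond changes have come, the transition state is late.

Do the two ring bonds change together, or one after the other? I want the midpoint of each breaking bond. C7-N4 reaches half of its change at 50% of the stretch of the path in which the bonds change. C9-C6 reaches half of its change at 66% of that stretch. I go back to the saddle point for one more comparison. At the transition state, C7-N4 is further along than C9-C6. On the sequence, the blind forecast that C7-N4 would change before C9-C6 along the path holds: along the path C7-N4 changes before C9-C6.

One question is left: how many stages does the path have? The forecast that the path would run in one stage holds: the path runs in one stage.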